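On seeing the two structures, the forecaster's eye would go to the linear unit of carbon, nitrogen and sulfur and to the ring double bond it should add across. The step as drawn is `[CH:6]#[N+:1][S-:9].c1cc([C:2]2=[CH:4]CCC2)co1>>c1cc([C@:2]23CCC[C@H:4]2[CH:6]=[N:1][S:9]3)co1`. As drawn, from left to right, this step is a 1,3-dipolar cycloaddition of a nitrile sulfide to an alkene. Partner A is `[CH:6]#[N+:1][S-:9]`, which bears N1, C6 and S9, and partner B is `[CH:4]1=[C:2](c2ccoc2)CCC1`, which bears C2 and C4.

First, what the drawing itself says. In the linear unit, C6 carries one hydrogen and stands at one end, N1 stands in the middle and S9 stands at the other end. In the other molecule, C2 bears the furan ring and belongs to a five-membered carbon ring. C4 is its neighbour across the double bond and carries one hydrogen. C6-C4 and S9-C2 are the two bonds that form, and C4-C2 drops to a single bond. C6-N1 is drawn triple on the left and double on the right. The product has a new five-membered ring holding sulfur and nitrogen, and this ring is fused to the carbon ring. C2 ends up with no hydrogen on it.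

The forecaster then turned to the two contacts at the transition state. The forecaster reasoned that C2 would be hard for sulfur to reach because it bears the carbon ring and the furan group. It argued that a carbon-sulfur bond would be long by nature. It thought that the furan group would polarise the double bond and draw C4 toward C6. The forecaster expected the S9-C2 contact to stay well behind the C6-C4 contact, with a clearly longer distance at the saddle point. The forecaster reasoned that this dipole would be very reactive. It concluded that closing the ring should release a great deal of energy. The transition state should therefore come early on the path. The forecaster judged that an alkene with three substituents would raise the barrier somewhat. It expected the reactivity of the dipole to offset part of that rise.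

Now the calculation. It locates a saddle point for the step, with a single imaginary frequency of 348i cm-1. The path has a single stage. The optimised structure has C6-C4 measuring 2.17 Å at the transition state, and the forecast of 2.25 Å for C6-C4 was 0.08 Å too long, which counts as a hit. The sulfur end of the dipole has S9-C2 measuring 3.11 Å. The forecast of 2.65 Å for S9-C2 was 0.46 Å too short. The finished ring has C6-C4 measuring 1.51 Å at the product end of the path and S9-C2 measuring 1.89 Å. Turning to the motion across the saddle point, of the stretching of the two forming bonds in the imaginary mode, C6-C4 makes up 89%, and of the stretching of the two forming bonds in the imaginary mode, S9-C2 makes up 11%.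

To follow how far each bond has come, note that the charges are IAO charges and the bond orders are of Wiberg's kind, in the IAO basis, at B3LYP-D3(BJ)/def2-SVP. The new contacts show a C6-C4 bond order of 0.30 at the transition state and an S9-C2 bond order of 0.16. The bonds already present show a C6-N1 bond order of 2.22 and a C4-C2 bond order of 1.53. C6-C4 has made 30% of its change in bond order, and S9-C2 has made 17% of its change in bond order. The two forming bonds have made 24% of their change in bond order on average. The blind forecast that the transition state would be early holds: the transition state is early. Along the path C6-C4 changes before S9-C2.

Next, the traffic of electrons between the two molecules. Partner A has taken up 0.07 e of charge at the transition state, and partner B has given up 0.07 e of charge at the transition state. On the orbital side, the gap from the HOMO of partner B to the LUMO of partner A at B3LYP-D3(BJ)/def2-SVP, 5.2 eV, is smaller than the gap from the HOMO of partner A to the LUMO of partner B at B3LYP-D3(BJ)/def2-SVP, 5.9 eV.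

That leaves the energy. The level is ωB97M-V/def2-TZVP//B3LYP-D3(BJ)/def2-SVP in the gas phase and the energies are given in electronic energy, unless something else is named; a barrier is counted from the separated molecules. The whole step shows a reaction energy in electronic energy between the separate, relaxed molecules of the two sides at ωB97M-V/def2-TZVP//B3LYP-D3(BJ)/def2-SVP in the gas phase that comes to -51.2 kcal/mol. On the cost of bending the molecules into shape, the electronic distortion energy of partner B at B3LYP-D3(BJ)/def2-SVP in the gas phase, 5.0 kcal/mol, is smaller than that of partner A, 11.5 kcal/mol. The 11.5 kcal/mol of electronic energy to distort partner A, the 5.0 kcal/mol of electronic energy to distort partner B and the electronic interaction energy of -13.2 kcal/mol between them add up to the barrier of 3.3 kcal/mol in electronic energy above the separated molecules at B3LYP-D3(BJ)/def2-SVP in the gas phase. As for the surroundings, going from the gas phase to the SMD (solvation model based on density) continuum model of acetonitrile at B3LYP-D3(BJ)/def2-SVP, in electronic energy, raises the barrier, counted from the separated molecules, by 2.2 kcal/mol. Going from the gas phase to the SMD (solvation model based on density) continuum model of toluene at B3LYP-D3(BJ)/def2-SVP, in electronic energy, raises the barrier, counted from the separated molecules, by 2.0 kcal/mol. Back in the bare molecules, the height of the pass depends on the method applied to it. Keeping the structures of the saddle point and of the minima on both sides as B3LYP-D3(BJ)/def2-SVP gave them, the barrier in electronic energy above the separated molecules in the gas phase is 3.3 kcal/mol at B3LYP-D3(BJ)/def2-SVP, 11.9 kcal/mol at B3LYP/6-31G(d), 5.9 kcal/mol at B3LYP-D3(BJ)/def2-TZVP, 10.2 kcal/mol at M06-2X/def2-TZVP and 9.5 kcal/mol at ωB97M-V/def2-TZVP. The blind forecast of 14.0 kcal/mol for the barrier in electronic energy above the separated molecules at ωB97M-V/def2-TZVP//B3LYP-D3(BJ)/def2-SVP in the gas phase was 4.5 kcal/mol too high.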